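Which molecule stands on each side of `C[O:7][C:8][CH2:1]c1ccco1>>C[O:7]/[CH:8]=[CH:1]\c1ccco1`, and which bonds are new and which are gone?

H1-C8 has to be made and H1-C1 has to be broken. The step drawn here, read from left to right, is a 1,2-shift of hydrogen in a singlet carbene.

The reactant, `C[O:7][C:8][CH2:1]c1ccco1`, is a carbene with a methoxy group on the carbene carbon: C8 has just two bonds drawn to it, one to O7 of that methoxy group and one to C1. C1 is a methylene carbon; it carries H1, a second hydrogen and a furan ring, joined through the ring carbon next to the ring oxygen. The product, `C[O:7]/[CH:8]=[CH:1]\c1ccco1`, is an enol ether in which C8 bears O7, the former H1 and C1, and C1-C8 rises to a double bond. C1 in the product carries one hydrogen and the furan ring. As drawn, the methoxy group and the furan ring stand cis across that double bond.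

Electronic energies in the gas phase are used throughout; one set of geometries, optimised at B3LYP-D3(BJ)/def2-SVP, serves both levels; reaction energies are differences between the reactant and the product, each at its lowest located minimum. At B3LYP-D3(BJ)/def2-SVP this step's reaction energy is -48.9 kcal/mol; at B3LYP-D3(BJ)/def2-TZVP it is -48.0 kcal/mol, a shift of +0.9 kcal/mol. Among the 117 steps counted for this class, the median shift is +1.5 kcal/mol, with eight of ten between +0.7 kcal/mol and +2.2 kcal/mol; this step, one of those counted, lies inside that span. On a further step of the class, add 1.5 kcal/mol to its reaction energy at B3LYP-D3(BJ)/def2-SVP to estimate the one at B3LYP-D3(BJ)/def2-TZVP; the margin is 0.8 kcal/mol (how far the span above reaches from its median); the margin is on the shift between the two levels alone, not on how accurate either level is. This step by the rule: -48.9 kcal/mol plus 1.5 kcal/mol comes to -47.4 kcal/mol; at B3LYP-D3(BJ)/def2-TZVP the calculation gives -48.0 kcal/mol; 0.6 kcal/mol apart, inside the margin.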